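Which bonds change when these two molecules react, in `C/[CH:1]=[CH:6]/[CH:7]=[CH:2]/Cl.N#C[C:3]#[CH:5]>>C[C@@H:1]1[CH:6]=[CH:7][C@H:2](Cl)[CH:5]=[C:3]1C#N`?

The ring of atoms in which the bonds change has six members at the saddle point: C1, C6, C7, C2, C5 and C3, in that sequence around the ring. As drawn, from left to right, this step is a Diels-Alder reaction with an alkyne as the dienophile.

Four of these atoms come from the diene, `C/[CH:1]=[CH:6]/[CH:7]=[CH:2]/Cl`. It is a chain of C1, C6, C7 and C2, with C1-C6 and C7-C2 drawn as double bonds and C6-C7 drawn as the single bond between them. C1 carries a methyl group and one hydrogen, C2 carries a chlorine atom and one hydrogen, and C6 and C7 carry one hydrogen each.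

The other two atoms come from the alkyne, `[CH:5]#[C:3]C#N`. C3 and C5 are joined by a triple bond. C3 carries a cyano group and C5 carries one hydrogen.

Now read across the arrow. Two bonds form between the molecules: C1-C3 forms, joining the methyl-bearing end of the diene to the cyano-bearing end of the alkyne, and C2-C5 forms, joining the chlorine-bearing end to the hydrogen-bearing end. Within the diene, C1-C6 drops to a single bond, C7-C2 drops to a single bond, and C6-C7 rises to a double bond. Within the alkyne, C3-C5 is a triple bond on the left of the arrow and a double bond on the right.

New in the product, `C[C@@H:1]1[CH:6]=[CH:7][C@H:2](Cl)[CH:5]=[C:3]1C#N`, is a ring of six carbons. C1 now bears the methyl group and a hydrogen as a saturated ring carbon, C2 bears the chlorine atom and a hydrogen in the same way, and both are drawn as stereocentres.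

In this class two molecules meet at the saddle point; level, geometries and harmonic frequencies: B3LYP-D3(BJ)/def2-SVP, gas phase; both barriers count from the separated molecules. Vibrations keep half a quantum each even at absolute zero: the zero-point energy; its change on the way to the saddle point goes into the barrier. A correction of +1.0 kcal/mol leads from 11.2 kcal/mol in electronic energy to 12.2 kcal/mol with zero-point energy. Four in five of 78 counted reactions of the class show a correction from +0.6 kcal/mol to +1.2 kcal/mol, median +1.0 kcal/mol. What to try on a further reaction of the class: add 1.0 kcal/mol, allow a margin of 0.4 kcal/mol; at least four cases in five stayed inside that. 11.2 kcal/mol plus 1.0 kcal/mol makes 12.2 kcal/mol; computed: 12.2 kcal/mol; the gap, 0.0 kcal/mol, lies inside the margin.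

How often such an estimate holds was counted on some computed cases of the class; for further cases it may hold less often.

This step's electronic barrier is better taken from ωB97M-V/def2-TZVP, which on the same geometries gives 18.7 kcal/mol.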